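The drawing of this case can be read group by group: `C/[CH:1]=[N+:9](/C)[O-:5].C/[CH:2]=[CH:6]/CO>>C[C@H:1]1[N:9](C)[O:5][C@H:6](CO)[C@H:2]1C`. On the left stands a chain of three atoms, C1, N9 and O5. C1 carries a methyl group and one hydrogen and is joined by a double bond to N9. N9 carries the positive formal charge and a methyl group of its own, and O5, bonded to N9, carries the negative formal charge and no other substituent. The second partner holds the double bond C2-C6. C2 carries a methyl group and C6 a hydroxymethyl group, and each of the two has one hydrogen. The hydroxyl oxygen of that group stands one carbon away from C6, outside the set of reacting atoms.

As drawn, from left to right, this step is a 1,3-dipolar cycloaddition of a nitrone to an alkene.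

Two bonds form, C1-C2 and O5-C6. The new bond C1-C2 joins two carbons that each carry a methyl group, and the new bond O5-C6 joins the oxygen to the carbon with the hydroxymethyl group. C1-N9 drops to a single bond, and so does C2-C6. The product as drawn, `C[C@H:2]1[C@@H:1](C)[N:9](C)[O:5][C@@H:6]1CO`, is a five-membered ring of three carbons, one nitrogen and one oxygen. The calculated transition state is the exo one, with the methyl group on C2 as the reference group. The drawing names the bonds; the height of the path and the place of the transition state along it are left to the calculation.

Two conventions apply from here on. The level here is B3LYP-D3(BJ)/def2-SVP in the gas phase and the kind of energy electronic energy, save where another is named; a barrier is measured from the complex of the two partners. The bond orders are of Wiberg's kind, in the IAO basis and the charges are IAO charges.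

The pairs of atoms to watch along the path are C1 with C2 and O5 with C6. 1% into the stretch of the path in which the bonds change, the electronic energy at B3LYP-D3(BJ)/def2-SVP in the gas phase stands at 8.8 kcal/mol above the complex of the two partners; C1-C2 is 2.76 Å long (bond order 0.05), O5-C6 is 2.61 Å long (0.05).

Where does the transition state lie? Early or late is judged here by the bond orders: on average the two forming bonds have come 40% of their way at the transition state (early under 40%, late over 60%), which makes it central; the place on the way, in per cent of the stretch, is a second measure. On the second measure, 49% of the stretch of the path in which the bonds change lies before the transition state.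

How high does that saddle point stand? The calculation arrives at a 22.1 kcal/mol barrier at B3LYP-D3(BJ)/def2-SVP in the gas phase, in electronic energy, above the complex of the two partners. Beside it stands a 25.2 kcal/mol barrier at ωB97M-V/def2-TZVP//B3LYP-D3(BJ)/def2-SVP in the gas phase, in electronic energy, above the complex of the two partners. The path runs in one stage.

On the descent, the bonds to read are again C1-C2 and O5-C6. 75% into the stretch of the path in which the bonds change, the electronic energy at B3LYP-D3(BJ)/def2-SVP in the gas phase stands at 11.3 kcal/mol above the complex of the two partners; C1-C2 is 1.80 Å long (bond order 0.79), O5-C6 is 1.90 Å long (0.63). From the point at 75% of that stretch the energy has 26.4 kcal/mol yet to fall to the minimum at the product end of the path. The step comes out with a -15.1 kcal/mol reaction energy at B3LYP-D3(BJ)/def2-SVP in the gas phase, in electronic energy, between the minima at the two ends of the path.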